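`CO/[CH:2]=[CH:1]/[CH:7]=[CH2:6].C=CC(=O)[CH:8]=[CH2:9]`

Two bonds have to be made in this step and none has to be broken outright: C6-C9 forms and C2-C8 forms, joining the ends of the diene `CO/[CH:2]=[CH:1]/[CH:7]=[CH2:6]` to one vinyl group of `C=CC(=O)[CH:8]=[CH2:9]`. Within the diene, C6-C7 drops to a single bond and C1-C2 drops to a single bond, while C7-C1 between them rises to a double bond. In the other molecule, C9-C8 drops to a single bond. The methoxy group stands on C2, and the carbonyl group that carries the untouched second vinyl group stands on C8, so the product `C=CC(=O)[C@@H]1CCC=C[C@@H]1OC` has these two substituents on neighbouring carbons of a cyclohexene. At the saddle point the reacting atoms form a ring of six atoms, with the diene s-cis and the approach endo. That saddle point, the two reactants and the product were each optimised at B3LYP-D3(BJ)/def2-SVP in the gas phase, and every other level discussed below is a single point on those structures.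

What this case can show is limited to one matter. How high is the barrier at the level of the geometries? What does each of the other levels give for it, and how large is each shift against the geometries' own level? Before any value is quoted the convention has to be fixed: energies are given in electronic energy at B3LYP-D3(BJ)/def2-SVP in the gas phase, unless something else is named, and a barrier is counted from the separated molecules.

For the climb to the saddle point the calculation gives a 5.2 kcal/mol barrier in electronic energy above the separated molecules at B3LYP-D3(BJ)/def2-SVP in the gas phase. With the second small basis set the result is a 4.7 kcal/mol barrier in electronic energy above the separated molecules at B3LYP-D3(BJ)/6-31G(d)//B3LYP-D3(BJ)/def2-SVP in the gas phase. The triple-zeta single point yields an 8.9 kcal/mol barrier in electronic energy above the separated molecules at B3LYP-D3(BJ)/def2-TZVP//B3LYP-D3(BJ)/def2-SVP in the gas phase. Turning to the two other functionals, one finds a 12.6 kcal/mol barrier in electronic energy above the separated molecules at ωB97X-D/def2-TZVP//B3LYP-D3(BJ)/def2-SVP in the gas phase. The remaining level returns a 12.7 kcal/mol barrier in electronic energy above the separated molecules at ωB97M-V/def2-TZVP//B3LYP-D3(BJ)/def2-SVP in the gas phase.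

The reaction energies deserve a paragraph of their own. The geometries' own level has a reaction energy in electronic energy between the separate, relaxed molecules of the two sides at B3LYP-D3(BJ)/def2-SVP in the gas phase that comes to -39.1 kcal/mol. Next stands a reaction energy in electronic energy between the separate, relaxed molecules of the two sides at B3LYP-D3(BJ)/6-31G(d)//B3LYP-D3(BJ)/def2-SVP in the gas phase that comes to -39.2 kcal/mol. The triple-zeta single point has a reaction energy in electronic energy between the separate, relaxed molecules of the two sides at B3LYP-D3(BJ)/def2-TZVP//B3LYP-D3(BJ)/def2-SVP in the gas phase that comes to -31.8 kcal/mol. For the other two levels the computed values are a reaction energy in electronic energy between the separate, relaxed molecules of the two sides at ωB97X-D/def2-TZVP//B3LYP-D3(BJ)/def2-SVP in the gas phase that comes to -39.9 kcal/mol and a reaction energy in electronic energy between the separate, relaxed molecules of the two sides at ωB97M-V/def2-TZVP//B3LYP-D3(BJ)/def2-SVP in the gas phase that comes to -41.6 kcal/mol.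

The shifts of the barrier come in the same order of levels. Set against B3LYP-D3(BJ)/def2-SVP, B3LYP-D3(BJ)/6-31G(d)//B3LYP-D3(BJ)/def2-SVP moves the barrier, counted from the separated molecules, by 0.4 kcal/mol, which counts as about the same, both in electronic energy in the gas phase. Set against B3LYP-D3(BJ)/def2-SVP, B3LYP-D3(BJ)/def2-TZVP//B3LYP-D3(BJ)/def2-SVP raises the barrier, counted from the separated molecules, by 3.8 kcal/mol, both in electronic energy in the gas phase. Set against B3LYP-D3(BJ)/def2-SVP, ωB97X-D/def2-TZVP//B3LYP-D3(BJ)/def2-SVP raises the barrier, counted from the separated molecules, by 7.4 kcal/mol, both in electronic energy in the gas phase. Set against B3LYP-D3(BJ)/def2-SVP, ωB97M-V/def2-TZVP//B3LYP-D3(BJ)/def2-SVP raises the barrier, counted from the separated molecules, by 7.5 kcal/mol, both in electronic energy in the gas phase.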